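The two reactants are the amide `CC(N)=O` and the peracid `CC(=O)OO`. With labels they read `C[C:6](N)=[O:2]` and `C[C:1](=O)[O:8]O`. In the amide, C6 carries a methyl group, an amino group and the doubly bonded oxygen O2. In the peracid, C1 carries a methyl group, a doubly bonded oxygen and O8, and O8 is in turn bonded to a hydroxyl oxygen. The product is `C[C:1](=O)[O:2][C:6](C)(N)[O:8]O`. Here C6 has four single bonds: to its methyl group, to its amino group, to O2 and to O8. The acetyl carbon C1 is now attached to O2, while O8 keeps its hydroxyl oxygen and sits on C6 as a hydroperoxy group.

Reading reactants against product gives the list of changes. O8-C6 forms and C1-O2 forms, C1-O8 breaks, and C6-O2 drops to a single bond. The four reacting atoms C1, O2, C6 and O8 are joined in a cycle by these four bonds, and at the transition state the reacting atoms form a ring of four atoms. Three questions are open. Where on the path does the transition state lie? How far has each of the three bonds that form or break come at that place? How high is the barrier?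

Two conventions are needed for the walk along the path. For the bonds, by bond order is meant the Wiberg bond order in the IAO basis. For the energies, the level is B3LYP-D3(BJ)/def2-SVP in the gas phase and the energies are given in electronic energy, unless something else is named; a barrier is counted from the complex of the two partners.

As to the course of the reaction, the path runs in one stage. On the location of the top, the transition state comes at 37% of the stretch of the path in which the bonds change. The things to look at there are the acetyl carbon C1, held between the arriving O2 and the departing O8, and the gap between O8 and C6. In the optimised path, 37% into the stretch of the path in which the bonds change, the electronic energy at B3LYP-D3(BJ)/def2-SVP in the gas phase stands at 43.3 kcal/mol above the complex of the two partners; O8-C6 is 1.98 Å long (bond order 0.31), C1-O2 is 1.56 Å long (0.66), C1-O8 is 1.74 Å long (0.51). Which of the bonds has come further at this place? The calculation finds that at the transition state, C1-O2 is further along than O8-C6, and likewise at the transition state, C1-O8 is further along than O8-C6. For the ring as a whole, judged by how far the bond changes have come, the transition state is central.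

The height of the top is a 43.3 kcal/mol barrier in electronic energy above the complex of the two partners at B3LYP-D3(BJ)/def2-SVP in the gas phase. A single-point energy on the same geometry yields a 44.2 kcal/mol barrier in electronic energy above the complex of the two partners at ωB97M-V/def2-TZVP//B3LYP-D3(BJ)/def2-SVP in the gas phase.

Beyond the top, the atom to watch is O8: what remains of its tie to C1, and how close it stands to C6? The acyl link from C1 to O2 is the other thing to check on the product side. There, 75% into the stretch of the path in which the bonds change, the electronic energy at B3LYP-D3(BJ)/def2-SVP in the gas phase stands at 25.1 kcal/mol above the complex of the two partners; O8-C6 is 1.47 Å long (bond order 0.86), C1-O2 is 1.37 Å long (0.99), C1-O8 is 2.36 Å long (0.03).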